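`C[C:1](=[O:4])[C@@H:7](c1ccncc1)[SiH3:9]>>C/[C:1]([O:4][SiH3:9])=[CH:7]\c1ccncc1`

`C[C:1](=[O:4])[C@@H:7](C1CC1)[SiH3:9]>>C/[C:1]([O:4][SiH3:9])=[CH:7]\C1CC1`

One class holds both reactions shown: taken from left to right as drawn, either one is a 1,3-shift of a silyl group from carbon to oxygen.

In both reactions the reacting atoms are the same four, C1, O4, C7 and Si9, and the same methyl group stands on C1. The left-hand side of each reaction is a methyl ketone: C1 is double-bonded to O4 and single-bonded to C7, and C7 bears the silyl group through Si9, one hydrogen and the varied group. The right-hand side of each reaction is a silyl enol ether, with the silyl group on O4. Two bonds are exchanged at silicon: the Si9-O4 bond is new on the right-hand side, and the Si9-C7 bond is gone. C7-C1 rises to a double bond, and C1-O4 drops to a single bond. The one group that is changed is the substituent on C7. In the 4-pyridyl member it is a six-membered pyridine ring, attached through the ring carbon opposite the ring nitrogen. In the cyclopropyl member it is a three-membered carbon ring. On the left-hand side and on the right-hand side of both members, this group stands directly on C7, an atom whose bonds change.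

Which member has the lower, that is the more negative, reaction energy is said only for differences above 1.0 kcal/mol; one definition serves both members: right-hand side less left-hand side, taken between the reactant and the product, each at its lowest located minimum; the structures of reactants and products were optimised once, at B3LYP-D3(BJ)/def2-SVP, and their harmonic frequencies come from that level too; neither the level nor the medium changes: each number is a reaction energy at B3LYP-D3(BJ)/def2-SVP in the gas phase; the conditions behind a free energy are an ideal gas at 1 atm for each molecule, and 298.15 K.

In electronic energy the 4-pyridyl member shows a reaction energy of -8.5 kcal/mol, the cyclopropyl member one of -6.9 kcal/mol; the two differ by 1.6 kcal/mol, with the 4-pyridyl member the lower.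

The reaction energies in free energy are -7.4 kcal/mol (the 4-pyridyl member) and -6.6 kcal/mol (the cyclopropyl member), 0.8 kcal/mol from each other: no lower member is named.

The difference, the cyclopropyl member's reaction energy less the 4-pyridyl member's, is what a formal exchange would cost or give: the cyclopropyl member's reaction forwards together with the 4-pyridyl member's backwards.

Between electronic energy and free energy the shifts in reaction energy are +1.1 kcal/mol for the 4-pyridyl member, +0.3 kcal/mol for the cyclopropyl member; the difference reads +1.6 kcal/mol in electronic energy and +0.8 kcal/mol in free energy and so changes by 0.8 kcal/mol.

In this class, where 196 pairs of 185 reactions are counted, one reaction energy shifts by 0.5 kcal/mol and a pair's difference by 0.6 kcal/mol (median sizes); in eight pairs out of ten the difference changes by 1.2 kcal/mol at most; of 145 pairs with a lower member in electronic energy, that member is still the lower in free energy in 136, the other one in none, and the call is too close in 9; this pair is part of that count.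

If a further pair from the class is to be judged, carry the difference in electronic energy over unchanged; eight times out of ten the difference in free energy lies within 1.2 kcal/mol of that; the lower member stays the lower in 136 of 145 pairs that can be ranked; here the difference is no steadier than a single reaction energy, whose median shift is 0.5 kcal/mol against 0.6 kcal/mol; agreement between the two settings is counted; the accuracy of the harmonic treatment is a separate matter.

For this pair the rule is off by 0.8 kcal/mol, a miss within the 1.2 kcal/mol that covers eight pairs in ten; and a ranking is possible in electronic energy (the 4-pyridyl member lower) but not in free energy.

How often such an estimate holds was counted on some computed cases of the class; for further cases it may hold less often.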